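Which way round does `C#CCl` add to `[S-][N+]#Cc1ccc(C2CC2)cc1`?

Sharpened to a point, your question is this: does the chlorine-bearing carbon of the alkyne end up bonded to carbon or to sulfur?

Let us start from what is drawn and go slowly. In `c1cc([C:3]#[N+:9][S-:2])ccc1C1CC1` a short chain runs from C3 through N9 to S2. C3 carries the phenyl ring with its cyclopropyl group, N9 carries the formal positive charge and S2 the formal negative one. In `Cl[C:1]#[CH:5]` C1 bears the chlorine and C5 the hydrogen. Keep those two labels straight, as they mean the same atoms on both paths. The chain ends, C3 and S2, each take a new bond to an alkyne carbon, and each product is a five-membered ring.

There are two ways to pair these ends. On the substituted carbon at carbon path, C3-C1 and S2-C5 form, and the result is `Cl[c:1]1[cH:5][s:2][n:9][c:3]1-c1ccc(C2CC2)cc1`. On the substituted carbon at sulfur path, C3-C5 and S2-C1 form, and the result is `Cl[c:1]1[cH:5][c:3](-c2ccc(C3CC3)cc2)[n:9][s:2]1`. The same four atoms take part each time; only the partners change. On both paths C3-N9 and C1-C5 end up inside the new ring.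

Three things are open. What do the two new bonds look like at each transition state? How high is each barrier? And what can we read at the two transition states, side by side?

One convention for the rest of this answer: the bond orders are of Wiberg's kind, in the IAO basis and the charges are IAO charges, at B3LYP-D3(BJ)/def2-SVP.

Take one path at a time. The optimised saddle point of the pairing with chlorine-bearing C1 on C3 shows C3-C1 at 2.38 Å and S2-C5 at 2.66 Å at the transition state of the substituted carbon at carbon path. Which of these two bonds has come further? At the transition state of the substituted carbon at carbon path, S2-C5 and C3-C1 are about equally far along.

Now the other pairing. Here the calculation finds C3-C5 at 2.32 Å and S2-C1 at 2.75 Å at the transition state of the substituted carbon at sulfur path. The same question applies: which of the pair has come further? S2-C1 and C3-C5 are about equally far along at the transition state of the substituted carbon at sulfur path.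

And where along the reaction do these two structures stand? The transition state is early in both paths.

Now, how high is each barrier? Unless something else is named, an energy here is an electronic energy at ωB97M-V/def2-TZVP on geometries from B3LYP-D3(BJ)/def2-SVP in the gas phase, and a barrier is counted from the separated molecules. Each path has its barrier, and the barrier in electronic energy above the separated molecules at ωB97M-V/def2-TZVP//B3LYP-D3(BJ)/def2-SVP in the gas phase on the substituted carbon at carbon path, 12.5 kcal/mol, and that on the substituted carbon at sulfur path, 12.4 kcal/mol, are about the same.

How wide is the gap between them? The barrier in electronic energy above the separated molecules at ωB97M-V/def2-TZVP//B3LYP-D3(BJ)/def2-SVP in the gas phase of the substituted carbon at sulfur path and that of the substituted carbon at carbon path lie 0.1 kcal/mol apart, which counts as about the same.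

Back to your question: the substituted carbon at sulfur path and the substituted carbon at carbon path lie too close to name a winner.

What, then, can we compare at the two saddle points? Begin with the atoms of the chain: the two paths are about the same in the charge on C3 and the charge on S2, all at the transition state. Turn next to the two alkyne carbons, and read the pairs side by side. The calculation places -0.16 e on C1 at the transition state of the substituted carbon at carbon path and -0.22 e on C5. The other pairing carries -0.10 e on C1 at the transition state of the substituted carbon at sulfur path and -0.27 e on C5.

What about the far end of each path, the two ring products? The reaction energy in electronic energy between the separate, relaxed molecules of the two sides at ωB97M-V/def2-TZVP//B3LYP-D3(BJ)/def2-SVP in the gas phase on the substituted carbon at carbon path, -89.6 kcal/mol, and that on the substituted carbon at sulfur path, -89.8 kcal/mol, are about the same.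

One more comparison remains for you to weigh beside the pair of barriers above: the barrier in electronic energy above the separated molecules at B3LYP-D3(BJ)/def2-SVP in the gas phase on the substituted carbon at carbon path, 8.6 kcal/mol, and that on the substituted carbon at sulfur path, 8.6 kcal/mol, are about the same.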